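The bonds to be made and broken are read off `COC(=O)[c:5]1nc[cH:1][n:9][n:8]1.COCC[C:2]#[CH:3]>>COCC[c:2]1[cH:1]cn[c:5](C(=O)OC)[cH:3]1.[N:9]#[N:8]`: C5-C3 and C1-C2 form, while C5-N8 and N9-C1 break. As drawn, from left to right, this step is a Diels-Alder reaction of a triazine or pyridazine with an alkyne in which dinitrogen leaves in the same kinetic step. From the saddle point the path followed at this level leads down to the aromatic ring and dinitrogen and passes the bicyclic adduct's geometry without stopping at a minimum. Partner A is `COC(=O)[c:5]1nc[cH:1][n:9][n:8]1`, which bears C1, C5, N8 and N9, and partner B is `[CH:3]#[C:2]CCOC`, which bears C2 and C3. The ring of partner A has six atoms, three of them nitrogen. The ester group sits on C5 and a hydrogen on C1, and N8 and N9 link these two carbons. Partner B ends in C3, which bears a hydrogen, while C2 bears the methoxyethyl chain. In the product the ester group remains on C5 and the chain remains on C2, and N8 and N9 leave as dinitrogen. Two questions open at once: what does the structure at the saddle point look like, and in what sequence do the four bonds change?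

In partner A the bonds to be broken show C5-N8 measuring 1.33 Å at the reactant end of the path and N9-C1 measuring 1.33 Å. The saddle point, which has a single imaginary frequency of 480i cm-1, shows C5-C3 at 2.12 Å and C1-C2 at 2.21 Å and C5-N8 at 1.39 Å and N9-C1 at 1.38 Å at the transition state. For the electronic description of these bonds, the bond orders are of Wiberg's kind, in the IAO basis and the charges are IAO charges, at B3LYP-D3(BJ)/def2-SVP. The new bonds have reached a C5-C3 bond order of 0.36 at the transition state and a C1-C2 bond order of 0.32. Of the other bonds on the path, the optimised structure has a C3-C2 bond order of 2.44 and an N8-N9 bond order of 1.62. On average the four forming and breaking bonds stand at 20% of their change in bond order, and the saddle point is early. Along the path C5-C3 and C1-C2 change together. Along the path C5-C3 changes before C5-N8, and along the path C1-C2 changes before N9-C1. The path runs in two stages through a single transition state, with no minimum between them.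

What follows is electronic energy with zero-point energy at ωB97M-V/def2-TZVP on geometries from B3LYP-D3(BJ)/def2-SVP in the gas phase, with each barrier counted from the complex of the two partners, wherever nothing else is named. Which partner gives electrons? The gap from the HOMO of partner B to the LUMO of partner A at B3LYP-D3(BJ)/def2-SVP, 4.3 eV, is smaller than the gap from the HOMO of partner A to the LUMO of partner B at B3LYP-D3(BJ)/def2-SVP, 7.6 eV, and partner B has given up 0.09 e of charge at the transition state. What does it cost to bend each partner into shape? The electronic distortion energy of partner B at B3LYP-D3(BJ)/def2-SVP in the gas phase, 12.6 kcal/mol, is smaller than that of partner A, 25.1 kcal/mol. Against this cost stands an electronic interaction energy of -18.6 kcal/mol between the two distorted partners at the transition state at B3LYP-D3(BJ)/def2-SVP in the gas phase. The 25.1 kcal/mol of electronic energy to distort partner A, the 12.6 kcal/mol of electronic energy to distort partner B and the electronic interaction energy of -18.6 kcal/mol between them add up to the barrier of 19.1 kcal/mol in electronic energy above the separated molecules at B3LYP-D3(BJ)/def2-SVP in the gas phase. How high is the climb from the complex? The calculation gives a barrier of 28.5 kcal/mol above the complex of the two partners, in electronic energy with zero-point energy at ωB97M-V/def2-TZVP//B3LYP-D3(BJ)/def2-SVP in the gas phase. Where does the step end? The path closes with a reaction energy that comes to -102.1 kcal/mol between the minima at the two ends of the path, in electronic energy with zero-point energy at ωB97M-V/def2-TZVP//B3LYP-D3(BJ)/def2-SVP in the gas phase.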